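A: In `C[C:1]1=[C:3](C2CCC2)[CH2:2][O:4][S@:5](=O)[CH2:9]1` the ring carbon C1 carries a methyl group and C3 a cyclobutyl group, and the ring double bond joins these two carbons. C2 is a methylene bonded to O4, C9 is a methylene bonded to S5, and S5 also bears a second oxygen.

B: What does the step do to that ring?

A: As drawn, it runs `C[C:1]1=[C:3](C2CCC2)[CH2:2][O:4][S@:5](=O)[CH2:9]1>>C[C:1]([C:3](C1CCC1)=[CH2:2])=[CH2:9].O=[S:5]=[O:4]`.

A: As drawn, from left to right, this step is a retro-hetero-Diels-Alder loss of sulfur dioxide from a sultine to a diene.

B: Which bonds change?

A: C9-S5 breaks, and C2-O4 breaks. C1-C3 drops to a single bond. C9-C1 rises to a double bond, C3-C2 rises to a double bond, and O4-S5 rises to a double bond.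

B: What would one have said from the structures alone?

A: The forecaster expected the methyl and cyclobutyl groups to stabilise the new double bonds a little. It reasoned that this should lower the barrier against the parent ring.

B: And the energy of the whole step?

A: The forecaster expected the conjugated diene and sulfur dioxide to supply the driving force. It reasoned that trading two sigma bonds for two extra pi bonds would oppose that. It concluded that the step should end downhill in electronic energy.

B: How high is the barrier, then?

A: For the numbers, the level is ωB97M-V/def2-TZVP//B3LYP-D3(BJ)/def2-SVP in the gas phase, the energies are given in electronic energy and a barrier is counted from the reactant at its lowest located minimum, unless something else is named. This step's numbers are for its exo transition state, which lies above the endo one. The calculation gives a 25.8 kcal/mol barrier above the reactant at its lowest located minimum, in electronic energy at ωB97M-V/def2-TZVP//B3LYP-D3(BJ)/def2-SVP in the gas phase. The blind forecast of 31.0 kcal/mol for the barrier in electronic energy above the reactant at its lowest located minimum at ωB97M-V/def2-TZVP//B3LYP-D3(BJ)/def2-SVP in the gas phase was 5.2 kcal/mol too high.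

B: That is electronic energy. What do the other kinds give?

A: With zero-point energy the calculation has a 24.0 kcal/mol barrier above the reactant at its lowest located minimum, in electronic energy with zero-point energy at ωB97M-V/def2-TZVP//B3LYP-D3(BJ)/def2-SVP in the gas phase. The enthalpy of activation is the difference in enthalpy between the saddle point and the reactant. Its value comes out as a 24.1 kcal/mol barrier above the reactant at its lowest located minimum, in enthalpy at ωB97M-V/def2-TZVP//B3LYP-D3(BJ)/def2-SVP in the gas phase.

B: And free energy?

A: Treating the low modes after Grimme leaves a 23.8 kcal/mol barrier above the reactant at its lowest located minimum, in free energy (low modes after Grimme, 1 M) at ωB97M-V/def2-TZVP//B3LYP-D3(BJ)/def2-SVP in the gas phase.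

B: Same geometries, other levels?

A: One set of structures, the saddle point and the minima on both sides as optimised at B3LYP-D3(BJ)/def2-SVP, gives a barrier in electronic energy above the reactant at its lowest located minimum in the gas phase of 20.3 kcal/mol at B3LYP-D3(BJ)/def2-SVP, 16.0 kcal/mol at B3LYP-D3(BJ)/def2-TZVP, 26.2 kcal/mol at PBE0-D3(BJ)/def2-SVP, 22.4 kcal/mol at PBE0-D3(BJ)/def2-TZVP and 25.8 kcal/mol at ωB97M-V/def2-TZVP.

B: And a continuum around the molecule?

A: Going from the gas phase to the SMD (solvation model based on density) continuum model of acetonitrile at B3LYP-D3(BJ)/def2-SVP, in electronic energy, moves the barrier, counted from the reactant at its lowest located minimum, by 0.1 kcal/mol: the two values count as about the same.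

B: Where does the step lead?

A: The path shows a 4.2 kcal/mol reaction energy between the minima at the two ends of the path, in electronic energy at ωB97M-V/def2-TZVP//B3LYP-D3(BJ)/def2-SVP in the gas phase. Separation gives an 8.6 kcal/mol reaction energy between the separate, relaxed molecules of the two sides, in electronic energy at ωB97M-V/def2-TZVP//B3LYP-D3(BJ)/def2-SVP in the gas phase. The blind forecast of -4.0 kcal/mol for the reaction energy in electronic energy between the separate, relaxed molecules of the two sides at ωB97M-V/def2-TZVP//B3LYP-D3(BJ)/def2-SVP in the gas phase was 12.6 kcal/mol too low.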